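Start with who sits where in `CC(C)O/[C:2](=[CH:5]/[O:3][C:4](C)=O)[C:9](C)=[O:8]>>CC(C)O/[C:2]([CH:5]=[O:3])=[C:9](\C)[O:8][C:4](C)=O`. On the left, C2 carries the isopropoxy group and a double bond to C5. C5 carries O3, and O3 carries the acetyl group through its carbon C4. C9 is the ketone carbon next to C2, with a methyl group and O8 on it. On the right, C4 sits on O8, C5 is an aldehyde carbon, and C2 and C9 share the double bond.

What has to change: O8-C4 forms and O3-C4 breaks. C2-C5 drops to a single bond and C9-C2 rises to a double bond. C5-O3 rises to a double bond and O8-C9 drops to a single bond.

As drawn, from left to right, this step is a 1,5-shift of an acyl group between the two oxygens of an enol ester of a 1,3-dicarbonyl compound.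

The forecaster pictured C4 bridging O3 and O8 in a cyclic arrangement, bound to both oxygens at once. The forecaster reasoned that this would mean partly breaking a strong ester carbon-oxygen bond and disrupting the conjugation of the enol ester. It expected the isopropoxy group to make O8 more nucleophilic (probably a mistake, since that group's lone pair donates to C5 and not to O8) and to lower the barrier somewhat. The forecaster reasoned that turning the ketone into an aldehyde would cost energy. It expected the more substituted alkene to recover part of that cost. The forecaster concluded that the aldehyde cost should dominate, leaving the step uphill.

Now the height of the climb. Unless something else is named, an energy here is an electronic energy at ωB97M-V/def2-TZVP on geometries from B3LYP-D3(BJ)/def2-SVP in the gas phase, and a barrier is counted from the reactant at its lowest located minimum. The calculation gives an 18.1 kcal/mol barrier in electronic energy above the reactant at its lowest located minimum at ωB97M-V/def2-TZVP//B3LYP-D3(BJ)/def2-SVP in the gas phase. The blind forecast of 30.0 kcal/mol for the barrier in electronic energy above the reactant at its lowest located minimum at ωB97M-V/def2-TZVP//B3LYP-D3(BJ)/def2-SVP in the gas phase came out 11.9 kcal/mol too high.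

Next, the kinds of energy, starting from that bare electronic value. Zero-point energy brings a 17.8 kcal/mol barrier in electronic energy with zero-point energy above the reactant at its lowest located minimum at ωB97M-V/def2-TZVP//B3LYP-D3(BJ)/def2-SVP in the gas phase. With enthalpy comes a 16.9 kcal/mol barrier in enthalpy above the reactant at its lowest located minimum at ωB97M-V/def2-TZVP//B3LYP-D3(BJ)/def2-SVP in the gas phase. Free energy brings a 20.0 kcal/mol barrier in free energy (harmonic, 1 atm) above the reactant at its lowest located minimum at ωB97M-V/def2-TZVP//B3LYP-D3(BJ)/def2-SVP in the gas phase. The other standard state brings a 20.0 kcal/mol barrier in free energy (harmonic, 1 M) above the reactant at its lowest located minimum at ωB97M-V/def2-TZVP//B3LYP-D3(BJ)/def2-SVP in the gas phase.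

The treatment of low modes after Grimme gives each vibration an entropy between that of a harmonic oscillator and that of a free rotor, closer to the rotor the softer the vibration, while zero-point energy and enthalpy stay harmonic. That treatment yields a 19.1 kcal/mol barrier in free energy (low modes after Grimme, 1 atm) above the reactant at its lowest located minimum at ωB97M-V/def2-TZVP//B3LYP-D3(BJ)/def2-SVP in the gas phase. At the other standard state it yields a 19.1 kcal/mol barrier in free energy (low modes after Grimme, 1 M) above the reactant at its lowest located minimum at ωB97M-V/def2-TZVP//B3LYP-D3(BJ)/def2-SVP in the gas phase.

Now the level of theory. Keeping the structures of the saddle point and of the minima on both sides as B3LYP-D3(BJ)/def2-SVP gave them, the barrier in electronic energy above the reactant at its lowest located minimum in the gas phase is 16.2 kcal/mol at B3LYP-D3(BJ)/def2-SVP, 18.5 kcal/mol at ωB97X-D/6-311+G(d,p), 19.5 kcal/mol at ωB97X-D/def2-TZVP and 18.1 kcal/mol at ωB97M-V/def2-TZVP. As for the shifts, going from B3LYP-D3(BJ)/def2-SVP to ωB97X-D/6-311+G(d,p)//B3LYP-D3(BJ)/def2-SVP, in electronic energy in the gas phase, raises the barrier, counted from the reactant at its lowest located minimum, by 2.3 kcal/mol. Going from B3LYP-D3(BJ)/def2-SVP to ωB97X-D/def2-TZVP//B3LYP-D3(BJ)/def2-SVP, in electronic energy in the gas phase, raises the barrier, counted from the reactant at its lowest located minimum, by 3.3 kcal/mol.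

Solvent comes last. Going from the gas phase to a conductor-like polarizable continuum model of acetonitrile at B3LYP-D3(BJ)/def2-SVP, in electronic energy, raises the barrier, counted from the reactant at its lowest located minimum, by 1.4 kcal/mol, and going from the gas phase to the SMD (solvation model based on density) continuum model of acetonitrile at B3LYP-D3(BJ)/def2-SVP, in electronic energy, moves the barrier, counted from the reactant at its lowest located minimum, by 0.6 kcal/mol, which counts as about the same. Going from the gas phase to a conductor-like polarizable continuum model of toluene at B3LYP-D3(BJ)/def2-SVP, in electronic energy, moves the barrier, counted from the reactant at its lowest located minimum, by 0.8 kcal/mol, which counts as about the same, and going from the gas phase to the SMD (solvation model based on density) continuum model of toluene at B3LYP-D3(BJ)/def2-SVP, in electronic energy, moves the barrier, counted from the reactant at its lowest located minimum, by 0.3 kcal/mol, which counts as about the same.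

So where does the step lead? The calculation reports a reaction energy in electronic energy between the minima at the two ends of the path at B3LYP-D3(BJ)/def2-SVP in the gas phase that comes to -0.9 kcal/mol. It also reports a reaction energy in electronic energy between the minima at the two ends of the path at ωB97M-V/def2-TZVP//B3LYP-D3(BJ)/def2-SVP in the gas phase that comes to -0.6 kcal/mol. Next comes a reaction energy in electronic energy between the separate, relaxed molecules of the two sides at ωB97M-V/def2-TZVP//B3LYP-D3(BJ)/def2-SVP in the gas phase that comes to 0.1 kcal/mol. The blind forecast of 3.0 kcal/mol for the reaction energy in electronic energy between the separate, relaxed molecules of the two sides at ωB97M-V/def2-TZVP//B3LYP-D3(BJ)/def2-SVP in the gas phase came out 2.9 kcal/mol too high.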